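The forecaster reasoned that this step is a shift of a saturated ring carbon from one neighbour to the next. The drawn structures say this much. The reactant `C[CH:8]1OC(=O)[CH:3]=[C:2]1[OH:4]` is a five-membered ring in which C8 bears a methyl group and is joined to the ring oxygen and to C2. C2 bears the hydroxyl oxygen O4 and is drawn with a double bond to C3. In the product `[H]/[O+:4]=[C-:2]/[CH:3]1C(=O)O[CH:8]1C` the ring has four members, C8 is joined to C3, and C2 stands outside the ring, bonded only to C3 and O4. C8-C3 forms and C8-C2 breaks.

What would somebody who sees only this say about the cost? The forecaster argued that the step is the expansion of a small ring by a divalent carbon, taken backwards. It reasoned that the expansion itself should meet almost no resistance. The reverse direction would then have to pay for the four-membered ring, for the divalent carbon and for the lost conjugation between the enol and the ester group. The forecaster thought that the hydroxyl group should soften this cost somewhat, and it judged that the product would still lie very high in energy. The barrier was expected to equal the energy of reaction plus a small remainder. From so costly a product the forecaster inferred that the transition state should sit close to the product side. The new bond from C8 to C3 was expected to look like a stretched single bond there, and the old bond from C8 to C2 was expected to be clearly elongated.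

What has to be known first is the geometry of the saddle point, where the reacting atoms C8, C2 and C3 form a ring of three atoms. How long is the new bond there? The optimised structure has C8-C3 at 1.91 Å at the transition state, against C8-C3 at 1.54 Å at the product end of the path. On this distance, the blind forecast of 1.80 Å for C8-C3 at the transition state was 0.11 Å too short, which counts as a hit. The next question concerns the bond that is given up. It starts with C8-C2 at 1.51 Å at the reactant end of the path, and the saddle point shows C8-C2 at 2.07 Å at the transition state. The forecast of 2.05 Å for C8-C2 was 0.02 Å too short, which counts as a hit.

Lengths alone do not tell how much bonding remains, and for that a definition is needed: by bond order is meant the Wiberg bond order in the IAO basis, by charge the IAO charge, at B3LYP-D3(BJ)/def2-SVP. With it, the calculation finds a bond order of 0.53 for C8-C3 at the transition state and a bond order of 0.33 for C8-C2. The two bonds that only change their order stand at a bond order of 1.22 for C2-O4 and a bond order of 1.33 for C2-C3. How far along their way are the migrating carbon's two bonds? C8-C3 has covered 55% of the way to its product bond order, and C8-C2 has covered 67% of the way to its product bond order. As a single figure, on average the two forming and breaking bonds stand at 61% of their change in bond order. Is the change split into phases? Along the path the bonds change in one stage, with a synchronicity of 0.90 at the transition state. As to where the saddle point lies on the path, the blind forecast that the transition state would be late holds: the saddle point is late.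

What happens to the charge on the carbon that leaves the ring? The analysis assigns 0.23 e on C2 at the reactant end of the path and -0.08 e on C2 at the transition state.

Only now does the energy come in, and it needs its convention: the level is M06-2X/def2-TZVP//B3LYP-D3(BJ)/def2-SVP in the gas phase and the energies are given in electronic energy, unless something else is named; a barrier is counted from the minimum at the reactant end of the path. How high does the product lie? The two ends of the path are separated by a 65.3 kcal/mol reaction energy in electronic energy between the minima at the two ends of the path at M06-2X/def2-TZVP//B3LYP-D3(BJ)/def2-SVP in the gas phase. And how high is the saddle point? The computed path has a barrier in electronic energy above the minimum at the reactant end of the path at M06-2X/def2-TZVP//B3LYP-D3(BJ)/def2-SVP in the gas phase that comes to 89.6 kcal/mol. For this height, the blind forecast of 72.0 kcal/mol for the barrier in electronic energy above the minimum at the reactant end of the path at M06-2X/def2-TZVP//B3LYP-D3(BJ)/def2-SVP in the gas phase was 17.6 kcal/mol too low. At this level the barrier exceeds the energy of reaction by more than the small remainder expected, so the ring expansion meets more resistance than forecast.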